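Trust only what is drawn: `COC(=O)C[C:5]#[N+:6][S-:3].C1C[C:4](=[O:1])CCO1>>COC(=O)C[C:5]1=[N:6][S:3][C:4]2(CCOCC2)[O:1]1`. On the left, C5, N6 and S3 form a chain: C5 is triply bonded to N6, N6 carries the formal plus charge, and S3, at the end, carries the formal minus charge and has N6 as its sole neighbour. C5 has one other neighbour, a methylene carbon, and that carbon bears the methyl ester group, so the ester stands one atom away from C5 and not on it. The second molecule is a ketone: C4 is double-bonded to O1, and O1 has no other neighbour. C4 belongs to a six-membered ring that also holds one oxygen atom; two methylene groups stand between that oxygen and C4 on either side. On the right, C5, N6, S3, C4 and O1 make up a five-membered ring, and C4 is the spiro atom shared by this ring and the six-membered one. The methyl ester stays on its methylene carbon there.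

As drawn, from left to right, this step is a 1,3-dipolar cycloaddition of a nitrile sulfide to a carbonyl group.

Two bonds form, C5-O1 and S3-C4. C5-N6 is drawn triple on the left and double on the right; O1-C4 drops to a single bond. N6 stays between C5 and S3 throughout the drawing. A drawing carries no energies, and a sceptic asks what any number means. Unless something else is named, an energy here is an electronic energy at B3LYP-D3(BJ)/def2-SVP in the gas phase and a barrier is counted from the complex of the two partners. The bond orders are of Wiberg's kind, in the IAO basis and the charges are IAO charges.

Where do C5 and O1 stand, and S3 and C4, near the start of the stretch? At 1% of the stretch of the path in which the bonds change, the electronic energy at B3LYP-D3(BJ)/def2-SVP in the gas phase is 7.9 kcal/mol above the complex of the two partners, with C5-O1 at 2.49 Å (bond order 0.03), S3-C4 at 2.94 Å (0.07).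

Where does the transition state lie? 43% of the stretch of the path in which the bonds change lies before the transition state. How far have C5-O1 and S3-C4 come in bond order at that transition state? At the transition state the two forming bonds stand, on average, at 32% of their change in bond order; under 40% counts as early and over 60% as late, so it is early; the per cent of the stretch measures something else, the place on the way. And how high does it stand? Its height comes out as a barrier of 15.5 kcal/mol in electronic energy above the complex of the two partners at B3LYP-D3(BJ)/def2-SVP in the gas phase. Beside it stands a barrier of 15.6 kcal/mol in electronic energy above the complex of the two partners at ωB97M-V/def2-TZVP//B3LYP-D3(BJ)/def2-SVP in the gas phase. The path has a single stage.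

What lengths and bond orders do C5-O1 and S3-C4 have near the close of the stretch? At 98% of the stretch of the path in which the bonds change, the electronic energy at B3LYP-D3(BJ)/def2-SVP in the gas phase is 15.3 kcal/mol below the complex of the two partners, with C5-O1 at 1.38 Å (bond order 1.01), S3-C4 at 2.08 Å (0.85). The path goes on beyond the point at 98% of that stretch: the energy there is still 8.1 kcal/mol above the minimum at the product end of the path. The calculation gives a -23.4 kcal/mol reaction energy in electronic energy between the minima at the two ends of the path at B3LYP-D3(BJ)/def2-SVP in the gas phase. This step's reaction energy is better taken from ωB97M-V/def2-TZVP, which on the same geometries gives -33.1 kcal/mol.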